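This case concerns one aldehyde, `CO/[CH:7]=[CH:9]/[CH:1]=[O:5]`, with a methoxy group on C7 and the carbonyl oxygen O5 at the far end of its conjugated chain. Two alkenes meet it. One is `[CH2:2]=[CH:3]Sc1ccccc1`, with a phenylthio group on C3, and the other is `[CH2:2]=[CH:3]OC(C)C`, with an isopropoxy group on that same carbon. C2 is the unsubstituted methylene end in both. The phenylthio member is drawn as `CO/[CH:7]=[CH:9]/[CH:1]=[O:5].c1ccc(S[CH:3]=[CH2:2])cc1>>CO[C@@H:7]1[CH:9]=[CH:1][O:5][C@H:3](Sc2ccccc2)[CH2:2]1`. The new bonds are C7-C2 and O5-C3. In the drawn product C9-C1 rises to a double bond, while C7-C9, C1-O5 and C2-C3 each drop to a single bond. The one change between the two members therefore sits directly on C3, an atom that gains a bond.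

From the structures one would expect the isopropoxy oxygen to donate more tightly into the alkene and to concentrate negative character on C2. The forecaster reasoned that the lone pairs of sulfur would lie higher and push the alkene's occupied orbital upward, giving a better orbital match with the aldehyde. The polarizability of sulfur should also stabilise the partial positive charge expected on C3. The forecaster expected the phenyl ring to add an attractive contact that the isopropyl group could match only in part. The forecaster concluded that these effects would outweigh the weaker donation, and it judged that the phenylthio member would have the lower barrier by a definite gap.

Unless the sentence names something else, read every energy as electronic energy at ωB97M-V/def2-TZVP on geometries from B3LYP-D3(BJ)/def2-SVP in the gas phase and every barrier as measured from the separated molecules. On the ordering of the two members, the blind forecast that the phenylthio member would have the lower barrier does not hold: the barrier in electronic energy above the separated molecules at ωB97M-V/def2-TZVP//B3LYP-D3(BJ)/def2-SVP in the gas phase for the isopropoxy member, 20.1 kcal/mol, is lower than that for the phenylthio member, 22.6 kcal/mol. The blind forecast of 1.5 kcal/mol for the gap by which the phenylthio member would lie below the other, both barriers taken in electronic energy above the separated molecules at ωB97M-V/def2-TZVP//B3LYP-D3(BJ)/def2-SVP in the gas phase, came out 4.0 kcal/mol too large. In the calculation, the barrier in electronic energy above the separated molecules at ωB97M-V/def2-TZVP//B3LYP-D3(BJ)/def2-SVP in the gas phase of the phenylthio member lies 2.5 kcal/mol above that of the isopropoxy member.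

The saddle points come next, and for them the bond orders are of Wiberg's kind, in the IAO basis and the charges are IAO charges, at B3LYP-D3(BJ)/def2-SVP. The varied group stands on C3, at one end of O5-C3. The next bond to ask about is therefore O5-C3. The two members are about the same in the share of its change in bond order that O5-C3 has made, the charge on C7 and the charge on O5, all at the transition state. The other new bond is C7-C2. The share of its change in bond order that C7-C2 has made at the transition state of the isopropoxy member, 55%, is smaller than that at the transition state of the phenylthio member, 61%. Within each member, the two new bonds can be set against each other: at the transition state of the isopropoxy member, O5-C3 is less advanced than C7-C2, and at the transition state of the phenylthio member, O5-C3 is less advanced than C7-C2.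

The two alkene carbons remain to be examined. The charge on C2 at the transition state of the isopropoxy member, -0.33 e, is more negative than that at the transition state of the phenylthio member, -0.29 e. On the carbon bearing the varied group, the charge on C3 at the transition state of the isopropoxy member, 0.18 e, is more positive than that at the transition state of the phenylthio member, -0.18 e. By this measure, the forecast of a partial positive charge on C3 does not hold for the phenylthio member.

At the end of the step, the reaction energy in electronic energy between the separate, relaxed molecules of the two sides at ωB97M-V/def2-TZVP//B3LYP-D3(BJ)/def2-SVP in the gas phase for the phenylthio member, -23.8 kcal/mol, is higher than that for the isopropoxy member, -25.2 kcal/mol. For comparison, the barrier in electronic energy above the separated molecules at B3LYP-D3(BJ)/def2-SVP in the gas phase for the isopropoxy member, 14.5 kcal/mol, and that for the phenylthio member, 15.4 kcal/mol, are about the same.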